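For the reaction `[H]/N=[C:9]([C:7](C)=O)\[CH:8]=[CH:5]\O>>C[C:7](=O)[CH:5](O)[CH:8]=[C:9]=N`, which has to make C7-C5 and break C7-C9, how high is its barrier, and what margin belongs on a further step of its class? What changes in this step is this: a carbon-carbon bond forms, a carbon-carbon bond breaks, a carbon-carbon single bond becomes a double bond and a carbon-carbon double bond becomes a single bond; the class of this step holds steps that start from one molecule, taken from two public data sets and computed anew, that share one pattern of such changes with it. For the class it counts which bonds change and which of them share an atom, nothing else in the molecule; no member has more than 10 non-hydrogen atoms.

The reactant is an open-chain ketone that also holds an imine and an enol. C9 carries a nitrogen by a double bond, and that nitrogen bears one hydrogen. C9 also carries an acetyl group through C7, the carbonyl carbon, which bears a methyl group and the carbonyl oxygen. The third bond at C9 runs to C8. C8 is joined by a double bond to C5, and C5 bears a hydroxyl group. C8 and C5 carry one hydrogen each.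

The acetyl group changes its carbon: C7-C9 breaks and C7-C5 forms as a new bond. In the same step C9-C8 rises to a double bond and C5-C8 drops to a single bond. At the saddle point the reacting atoms C7, C5, C8 and C9 form a ring of four atoms. The product is a ketenimine that also holds a ketone and an alcohol: C5 now bears the acetyl group, the hydroxyl group, one hydrogen and C8, all by single bonds, and C9 bears two double bonds, one to C8 and one to the nitrogen.

B3LYP-D3(BJ)/def2-SVP for energies, geometries and harmonic frequencies alike, an ideal gas at 298.15 K and 1 atm; in this class one molecule passes through the saddle point, and barriers count from the minimum at the reactant end of the path. From electronic to Gibbs free energy a barrier adds three changes: zero-point energy, thermal enthalpy, and entropy times minus the temperature. This step has an electronic barrier of 81.2 kcal/mol; in free energy it stands at 80.2 kcal/mol: a correction of -1.0 kcal/mol. Among 812 steps of this class the correction runs from -3.8 kcal/mol to -0.1 kcal/mol in four cases of five, with -2.1 kcal/mol as its median; the step told here lies inside that range. An estimate for a further step of the class: its electronic barrier with 2.1 kcal/mol taken off, give or take 2.0 kcal/mol; at least four counted steps in five bear that out. Tried on this step: 81.2 kcal/mol with 2.1 kcal/mol taken off comes to 79.1 kcal/mol; the calculation gives 80.2 kcal/mol: 1.1 kcal/mol off, inside the margin.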